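Two rings sit on the carbonyl carbon and a nitrogen sits on the boron in the drawing in front of you: `[BH3-:8][NH3+:3].c1coc([C:5](C2CC2)=[O:1])n1>>[BH2:8][NH2:3].c1coc([C@H:5](C2CC2)[OH:1])n1`. As drawn, from left to right, this step is a transfer of two hydrogens from an amine borane to a carbonyl group. What do you see in the amine borane `[BH3-:8][NH3+:3]`? B8 is joined to N3. B8 carries three hydrogens, H8 among them, and a formal negative charge, while N3 carries three hydrogens, H3 among them, and a formal positive charge. And the ketone `[O:1]=[C:5](c1ncco1)C1CC1`? Its carbonyl carbon C5 is double-bonded to O1 and also carries a cyclopropyl ring and an oxazole ring, which it joins at the ring carbon between the ring oxygen and the ring nitrogen. Which bonds change? H3-N3 breaks and H3-O1 forms, B8-H8 breaks and H8-C5 forms, and C5-O1 drops to a single bond. What is new in the products? In `[OH:1][C@H:5](c1ncco1)C1CC1`, C5 now bears the former H8 and a hydroxyl group, and it is drawn as a stereocentre. In `[BH2:8][NH2:3]`, B8 and N3 each bear two hydrogens and carry no formal charge. Barriers from the separated molecules, in electronic energy, in the gas phase, on geometries optimised at B3LYP-D3(BJ)/def2-SVP. This step's barrier reads 8.8 kcal/mol at B3LYP/def2-SVP and 3.0 kcal/mol at B3LYP-D3(BJ)/def2-SVP, a move by -5.8 kcal/mol. That move has a median of -5.6 kcal/mol in its class (53 steps computed alike) and runs from -6.5 kcal/mol to -4.8 kcal/mol in eight of ten: this step lies inside that span. With the median of the class added, the barrier at B3LYP/def2-SVP met the one at B3LYP-D3(BJ)/def2-SVP within 0.9 kcal/mol in eight of ten or more of the counted steps; the same sum and allowance serve for a next step computed alike. Left as it stands, this step's 8.8 kcal/mol at B3LYP/def2-SVP lies 5.8 kcal/mol from its barrier at B3LYP-D3(BJ)/def2-SVP; adding the median gives 3.2 kcal/mol and leaves 0.2 kcal/mol: within the allowance. This step belongs to the 53 steps counted.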